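Question: in the step `COc1ccc([C:4]#[N+:1][CH2-:7])cc1.CS[C:2]#[CH:9]>>COc1ccc([C:4]2=[N:1][CH2:7][CH:9]=[C:2]2SC)cc1`, which bonds are new on the product side, which bonds change, and what stands at the reacting atoms?

At one end of the ylide, C4 carries an aryl ring with a methoxy group para to C4. At the other end, C7 is a methylene carbon with two hydrogens and the formal negative charge, and N1 between them has the formal positive charge. In the alkyne, C2 carries the sulfur of a methylthio group and C9 carries one hydrogen.

The step drawn here, read from left to right, is a 1,3-dipolar cycloaddition of a nitrile ylide to an alkyne.

The left side holds two molecules. The nitrile ylide `[CH2-:7][N+:1]#[C:4]c1ccc(OC)cc1` is a chain of C4, N1 and C7, with a triple bond between its first two atoms. The alkyne `[CH:9]#[C:2]SC` has C2-C9 as its triple bond and C9 as its terminal carbon. The right side holds one molecule, `COc1ccc(C2=NCC=C2SC)cc1`, a neutral five-membered ring of four carbons and one nitrogen.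

Two bonds form and none breaks. C4-C2 joins the aryl-bearing carbon of the ylide to the sulfur-bearing carbon of the alkyne, and C7-C9 joins the methylene carbon to the hydrogen-bearing carbon of the alkyne. C2-C9, triple in the alkyne, stands as a double bond in the product. The carbon-nitrogen triple bond of the ylide likewise stands as a double bond in the product, and the formal charges on N1 and C7 are gone. C4 has three neighbours on the product side: its aryl ring, N1 and C2. C7, bonded to N1 and C9, is the one carbon of the ring drawn with single bonds alone.

By reaction energy is meant the difference between the separate, relaxed molecules of the two sides; the geometries come from B3LYP-D3(BJ)/def2-SVP and stay the same at both levels; the comparison is of electronic energies in the gas phase. This step's reaction energy is -85.0 kcal/mol at B3LYP/def2-SVP and -93.3 kcal/mol at B3LYP-D3(BJ)/def2-SVP, a shift of -8.3 kcal/mol. Among the 296 steps counted for this class, the median shift is -7.3 kcal/mol, with eight of ten between -9.4 kcal/mol and -5.8 kcal/mol; this step is among those counted and lies inside that span. Given a further step of the class, the class's rule gives its reaction energy at B3LYP-D3(BJ)/def2-SVP as the one at B3LYP/def2-SVP less 7.3 kcal/mol, give or take 2.1 kcal/mol (how far the span above reaches from its median); that margin is on the change of level alone. Applied to this step, the rule turns -85.0 kcal/mol into -92.3 kcal/mol (less 7.3 kcal/mol); at B3LYP-D3(BJ)/def2-SVP the calculation gives -93.3 kcal/mol; 1.0 kcal/mol apart, inside the margin.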